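In `O=[C:10]1[O:3][C@H:4]2[CH:9]=[CH:1][C@@H:11]1[CH:5]=[CH:7]2` the carbonyl carbon C10 stands between the bridgehead C11 and the ring oxygen O3, and O3 is bonded in turn to the second bridgehead, C4. C10 and O3 thus form the ester bridge of the bicycle. Two further bridges join C11 to C4: one runs through C5 and C7, the other through C1 and C9, and each of them holds one carbon-carbon double bond. Every ring carbon outside the ester group carries a single hydrogen, and no other substituent stands on or next to the reacting atoms. To reach `O=[C:10]=[O:3]` and `[cH:11]1[cH:5][cH:7][cH:4][cH:9][cH:1]1`, two bonds must break: C11-C10 and C4-O3. C10 leaves with both of its oxygens, and the six carbons C11, C5, C7, C4, C9 and C1 remain as one ring.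

The step drawn here, read from left to right, is a retro-Diels-Alder loss of carbon dioxide from the bicyclic adduct of a 2-pyrone and an alkyne.

How high is the saddle point of this step? And when one speaks of the barrier, which number is meant: how does the value read in each kind of energy?

Barriers are counted from the reactant at its lowest located minimum; unless something else is named they are given in electronic energy, in the gas phase, at ωB97M-V/def2-TZVP//B3LYP-D3(BJ)/def2-SVP. For this step the calculation gives a barrier in electronic energy above the reactant at its lowest located minimum at ωB97M-V/def2-TZVP//B3LYP-D3(BJ)/def2-SVP in the gas phase that comes to 18.7 kcal/mol.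

The zero-point energy is the next term to bring in. With it, the step has a barrier in electronic energy with zero-point energy above the reactant at its lowest located minimum at ωB97M-V/def2-TZVP//B3LYP-D3(BJ)/def2-SVP in the gas phase that comes to 17.1 kcal/mol. Seen as a shift, going from electronic energy to electronic energy with zero-point energy at B3LYP-D3(BJ)/def2-SVP in the gas phase lowers the barrier, counted from the reactant at its lowest located minimum, by 1.6 kcal/mol.

The enthalpy of activation is the enthalpy of the saddle point minus that of the reactant, the electronic difference with zero-point and thermal terms included. The step shows a barrier in enthalpy above the reactant at its lowest located minimum at ωB97M-V/def2-TZVP//B3LYP-D3(BJ)/def2-SVP in the gas phase that comes to 17.2 kcal/mol. As a shift, going from electronic energy to enthalpy at B3LYP-D3(BJ)/def2-SVP in the gas phase lowers the barrier, counted from the reactant at its lowest located minimum, by 1.5 kcal/mol.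

Free energy comes next, and here the calculation places the step at a barrier in free energy (harmonic, 1 atm) above the reactant at its lowest located minimum at ωB97M-V/def2-TZVP//B3LYP-D3(BJ)/def2-SVP in the gas phase that comes to 16.9 kcal/mol. The matching shift is also available: going from electronic energy to free energy (harmonic, 1 atm) at B3LYP-D3(BJ)/def2-SVP in the gas phase lowers the barrier, counted from the reactant at its lowest located minimum, by 1.8 kcal/mol.

What does the treatment of the low modes do to this value? With that treatment the step has a barrier in free energy (low modes after Grimme, 1 atm) above the reactant at its lowest located minimum at ωB97M-V/def2-TZVP//B3LYP-D3(BJ)/def2-SVP in the gas phase that comes to 16.9 kcal/mol. As a shift, going from electronic energy to free energy (low modes after Grimme, 1 atm) at B3LYP-D3(BJ)/def2-SVP in the gas phase lowers the barrier, counted from the reactant at its lowest located minimum, by 1.8 kcal/mol.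

That leaves the standard state. Taken with harmonic modes, the step has a barrier in free energy (harmonic, 1 M) above the reactant at its lowest located minimum at ωB97M-V/def2-TZVP//B3LYP-D3(BJ)/def2-SVP in the gas phase that comes to 16.9 kcal/mol. Taken with the low modes after Grimme, it has a barrier in free energy (low modes after Grimme, 1 M) above the reactant at its lowest located minimum at ωB97M-V/def2-TZVP//B3LYP-D3(BJ)/def2-SVP in the gas phase that comes to 16.9 kcal/mol.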